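Let us put the step on the board: `C[C:9](=[O:6])[N:5](C)[SiH2:7]CC#N>>C/[C:9]([O:6][SiH2:7]CC#N)=[N:5]\C`. Si7-O6 forms and Si7-N5 breaks. In the same step N5-C9 rises to a double bond and C9-O6 drops to a single bond. Everything else stays as drawn: the methyl group on N5, the methyl group on C9, and the methylene carbon on Si7 that carries the cyano group. In the reactant Si7 is joined to N5, and O6 is joined to C9 alone. In the product Si7 is joined to O6, and N5 keeps C9 and its methyl group as its two neighbours.

The step drawn here, read from left to right, is a 1,3-shift of a silyl group from nitrogen to oxygen.

We have one saddle point to talk about, and several questions to put to it. How high does it stand? From which minimum do we start the count? What becomes of the number when we hold the geometries fixed and change the method? And what becomes of it when we surround the molecule with a continuum medium?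

We need a convention on the board ahead of any energy: energies are given in electronic energy at ωB97M-V/def2-TZVP//B3LYP-D3(BJ)/def2-SVP in the gas phase, unless something else is named, and a barrier is counted from the reactant at its lowest located minimum. With that agreed, the calculation gives a 9.7 kcal/mol barrier in electronic energy above the reactant at its lowest located minimum at ωB97M-V/def2-TZVP//B3LYP-D3(BJ)/def2-SVP in the gas phase.

Now the starting point of the count. The minimum at the reactant end of the path is a starting point of its own. The step also carries a 9.7 kcal/mol barrier in electronic energy above the minimum at the reactant end of the path at ωB97M-V/def2-TZVP//B3LYP-D3(BJ)/def2-SVP in the gas phase.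

Next we leave the geometries alone and change only the method used for the energy. With the saddle point and the minima on both sides kept as optimised at B3LYP-D3(BJ)/def2-SVP, the barrier in electronic energy above the reactant at its lowest located minimum in the gas phase comes to 12.2 kcal/mol at B3LYP-D3(BJ)/def2-SVP, 10.9 kcal/mol at B3LYP/6-31G(d), 10.6 kcal/mol at PBE0-D3(BJ)/def2-SVP, 13.8 kcal/mol at ωB97X-D/6-311+G(d,p) and 9.7 kcal/mol at ωB97M-V/def2-TZVP. We add three shifts to the board, each taken against the method that produced the geometries. On the first line, in electronic energy in the gas phase, the change from B3LYP-D3(BJ)/def2-SVP to B3LYP/6-31G(d)//B3LYP-D3(BJ)/def2-SVP lowers the barrier, counted from the reactant at its lowest located minimum, by 1.3 kcal/mol. On the second line, in electronic energy in the gas phase, the change from B3LYP-D3(BJ)/def2-SVP to PBE0-D3(BJ)/def2-SVP//B3LYP-D3(BJ)/def2-SVP lowers the barrier, counted from the reactant at its lowest located minimum, by 1.6 kcal/mol. On the third line, in electronic energy in the gas phase, the change from B3LYP-D3(BJ)/def2-SVP to ωB97X-D/6-311+G(d,p)//B3LYP-D3(BJ)/def2-SVP raises the barrier, counted from the reactant at its lowest located minimum, by 1.6 kcal/mol.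

The medium comes last. We stay with the method of the geometries and go through four continuum settings, one line each. On the opening line, going from the gas phase to a conductor-like polarizable continuum model of acetonitrile at B3LYP-D3(BJ)/def2-SVP, in electronic energy, raises the barrier, counted from the reactant at its lowest located minimum, by 1.2 kcal/mol. Beneath it, going from the gas phase to the SMD (solvation model based on density) continuum model of acetonitrile at B3LYP-D3(BJ)/def2-SVP, in electronic energy, moves the barrier, counted from the reactant at its lowest located minimum, by 0.6 kcal/mol, which counts as about the same. Then we write that going from the gas phase to a conductor-like polarizable continuum model of toluene at B3LYP-D3(BJ)/def2-SVP, in electronic energy, moves the barrier, counted from the reactant at its lowest located minimum, by 0.6 kcal/mol, which counts as about the same. Finally, going from the gas phase to the SMD (solvation model based on density) continuum model of toluene at B3LYP-D3(BJ)/def2-SVP, in electronic energy, moves the barrier, counted from the reactant at its lowest located minimum, by 0.4 kcal/mol, which counts as about the same.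

Where does the step lead? We now compare the two ends of the path, the silyl group on N5 against the silyl group on O6. We note a reaction energy in electronic energy between the minima at the two ends of the path at B3LYP-D3(BJ)/def2-SVP in the gas phase that comes to 6.5 kcal/mol. The step closes with a reaction energy in electronic energy between the minima at the two ends of the path at ωB97M-V/def2-TZVP//B3LYP-D3(BJ)/def2-SVP in the gas phase that comes to 4.7 kcal/mol.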